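The question is which bonds this step makes and breaks, `Clc1ccc([C:8]#[N+:5][S-:1])cc1.[CH:9]#[CH:4]>>Clc1ccc(-[c:8]2[n:5][s:1][cH:4][cH:9]2)cc1`, and what margin belongs to a further step of its class. C8-C9 and S1-C4 are the two bonds to be made, and the drawing shows no bond that breaks outright.

As drawn, from left to right, this step is a 1,3-dipolar cycloaddition of a nitrile sulfide to an alkyne.

On the left, the nitrile sulfide is a chain of three atoms: S1 bonded to N5, and N5 joined to C8 by a triple bond. S1 bears a negative formal charge and N5 a positive one. C8 carries a para-chlorophenyl ring, and S1 has no other substituent. Its partner is ethyne, in which C9 and C4 are joined by a triple bond and each carries one hydrogen. With no substituent on either carbon, C9 and C4 differ by their labels alone. On the right stands a single molecule, an isothiazole: a five-membered ring of S1, N5, C8, C9 and C4, with no formal charge on any atom. Neither triple bond remains there: C8-N5 and C9-C4 are ring bonds on the product side.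

The geometries come from B3LYP-D3(BJ)/def2-SVP and stay the same at both levels; electronic energies in the gas phase are used throughout; by reaction energy is meant the difference between the separate, relaxed molecules of the two sides. For this step the calculation gives a reaction energy of -77.0 kcal/mol at B3LYP/def2-SVP and of -83.0 kcal/mol at B3LYP-D3(BJ)/def2-SVP: a shift of -6.0 kcal/mol. For this class (396 counted steps), shifts run from -10.6 kcal/mol to -7.0 kcal/mol in eight cases of ten, with a median of -8.8 kcal/mol; this step is among those counted and lies over that span. As to a further step of the class, take 8.8 kcal/mol off its reaction energy at B3LYP/def2-SVP to estimate the one at B3LYP-D3(BJ)/def2-SVP, give or take 1.8 kcal/mol (how far that span reaches from its median); it is the shift's spread that the margin measures: how near either level comes to the true value is another matter. This step by the rule: -77.0 kcal/mol less 8.8 kcal/mol comes to -85.8 kcal/mol; the value computed at B3LYP-D3(BJ)/def2-SVP is -83.0 kcal/mol, 2.8 kcal/mol away, outside the margin.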